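`C[CH:9]([O:6][C:1](=O)O)[NH2:5]`

Look at the ring of atoms in which the bonds change: C1, O6, C9 and N5, four atoms that close into a ring at the saddle point. You start from `C[CH:9]([O:6][C:1](=O)O)[NH2:5]`. In it C9 carries a methyl group, the amino nitrogen N5 and the oxygen O6, and O6 is tied on its other side to the carboxyl carbon C1.

What has to happen? Read the products: `C[CH:9]=[O:6]` and `O=[C:1](O)[NH2:5]`. The nitrogen ends up on the carboxyl carbon, so C1-N5 forms. The link C1-O6 breaks, and C9-N5 breaks as well. What remains between C9 and O6? C9-O6 rises to a double bond, and that gives you the aldehyde. The whole reaction is `C[CH:9]([O:6][C:1](=O)O)[NH2:5]>>C[CH:9]=[O:6].O=[C:1](O)[NH2:5]`: one molecule goes in, two come out, and the amino group has changed its partner across the ring.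

Now you need an energy, and with it a convention. Write this down: unless something else is named, an energy here is an electronic energy at B3LYP-D3(BJ)/def2-SVP in the gas phase, and a barrier is counted from the minimum at the reactant end of the path. The saddle point and the minima on both sides of it were optimised there, and every further level is a single point on those structures.

How high is the climb through this four-membered ring? For the geometry's own level the calculation gives a barrier of 44.6 kcal/mol in electronic energy above the minimum at the reactant end of the path at B3LYP-D3(BJ)/def2-SVP in the gas phase, and along with it a reaction energy of -7.4 kcal/mol in electronic energy between the minima at the two ends of the path at B3LYP-D3(BJ)/def2-SVP in the gas phase.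

What does the dispersion term contribute? Take the same functional and basis set with that term left off, and the calculation gives a barrier of 45.4 kcal/mol in electronic energy above the minimum at the reactant end of the path at B3LYP/def2-SVP//B3LYP-D3(BJ)/def2-SVP in the gas phase. Set against the first value, at B3LYP-D3(BJ)/def2-SVP, in electronic energy, the D3(BJ) dispersion term moves the barrier, counted from the minimum at the reactant end of the path, by 0.8 kcal/mol, which counts as about the same. For the two ends of the path the calculation then gives a reaction energy of -9.2 kcal/mol in electronic energy between the minima at the two ends of the path at B3LYP/def2-SVP//B3LYP-D3(BJ)/def2-SVP in the gas phase.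

And what happens to the number when you change both functional and basis set? Here the calculation gives a barrier of 45.7 kcal/mol in electronic energy above the minimum at the reactant end of the path at ωB97M-V/def2-TZVP//B3LYP-D3(BJ)/def2-SVP in the gas phase, with a reaction energy of -3.9 kcal/mol in electronic energy between the minima at the two ends of the path at ωB97M-V/def2-TZVP//B3LYP-D3(BJ)/def2-SVP in the gas phase. As the calculation has it, going from B3LYP-D3(BJ)/def2-SVP to ωB97M-V/def2-TZVP//B3LYP-D3(BJ)/def2-SVP, in electronic energy in the gas phase, raises the barrier, counted from the minimum at the reactant end of the path, by 1.2 kcal/mol.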